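`[H]/N=C(\C[CH:1]=[CH2:2])[CH:6]=[C:8]=O`

Two bonds have to be made: C6-C2 forms and C1-C8 forms. The reactant `[H]/N=C(\C[CH:1]=[CH2:2])[CH:6]=[C:8]=O` holds both partners in one chain. C1 and C2 are the two carbons of the terminal alkene, and C6 and C8 are the two carbons of the ketene end, C8 being the one that bears the oxygen.

What becomes of the two double bonds? C1-C2 drops to a single bond, and C6-C8 drops to a single bond as well, while the carbonyl oxygen stays on C8. The product is the bicyclic ketone `[H]/N=C1\C[CH:1]2[C:8](=O)[CH:6]1[CH2:2]2`, with the imine group untouched.

What shape does the saddle point take? The four reacting atoms C1, C2, C6 and C8 close a ring of four atoms there.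

How high does that saddle point lie above the reactant, and how does the product minimum compare? An energy needs a convention, and it is this: what follows is electronic energy at B3LYP-D3(BJ)/def2-SVP in the gas phase wherever nothing else is named, with each barrier counted from the minimum at the reactant end of the path. For the climb the calculation finds a 30.5 kcal/mol barrier in electronic energy above the minimum at the reactant end of the path at B3LYP-D3(BJ)/def2-SVP in the gas phase. Across the whole step there is a reaction energy in electronic energy between the minima at the two ends of the path at B3LYP-D3(BJ)/def2-SVP in the gas phase that comes to -2.1 kcal/mol.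

What remains of these values when the dispersion term is left out of the name and the basis set is kept? The single points yield a 31.4 kcal/mol barrier in electronic energy above the minimum at the reactant end of the path at B3LYP/def2-SVP//B3LYP-D3(BJ)/def2-SVP in the gas phase. As for the difference, set against B3LYP-D3(BJ)/def2-SVP, B3LYP/def2-SVP//B3LYP-D3(BJ)/def2-SVP moves the barrier, counted from the minimum at the reactant end of the path, by 0.9 kcal/mol, which counts as about the same, both in electronic energy in the gas phase. The step as a whole then has a reaction energy in electronic energy between the minima at the two ends of the path at B3LYP/def2-SVP//B3LYP-D3(BJ)/def2-SVP in the gas phase that comes to -1.9 kcal/mol.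

What does the next level say, one with another functional and another basis set? The same structures carry a 34.8 kcal/mol barrier in electronic energy above the minimum at the reactant end of the path at M06-2X/def2-TZVP//B3LYP-D3(BJ)/def2-SVP in the gas phase. In the comparison, set against B3LYP-D3(BJ)/def2-SVP, M06-2X/def2-TZVP//B3LYP-D3(BJ)/def2-SVP raises the barrier, counted from the minimum at the reactant end of the path, by 4.3 kcal/mol, both in electronic energy in the gas phase. Between the two minima lies a reaction energy in electronic energy between the minima at the two ends of the path at M06-2X/def2-TZVP//B3LYP-D3(BJ)/def2-SVP in the gas phase that comes to -3.3 kcal/mol.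

And the last level of the series? Here the saddle point stands for a 33.2 kcal/mol barrier in electronic energy above the minimum at the reactant end of the path at ωB97M-V/def2-TZVP//B3LYP-D3(BJ)/def2-SVP in the gas phase. Side by side, set against B3LYP-D3(BJ)/def2-SVP, ωB97M-V/def2-TZVP//B3LYP-D3(BJ)/def2-SVP raises the barrier, counted from the minimum at the reactant end of the path, by 2.7 kcal/mol, both in electronic energy in the gas phase. The two ends of the path are separated by a reaction energy in electronic energy between the minima at the two ends of the path at ωB97M-V/def2-TZVP//B3LYP-D3(BJ)/def2-SVP in the gas phase that comes to -6.7 kcal/mol.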